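A: How high is the barrier in this step?

B: Start with the drawing. `COc1ccc([C:5](C[C@H]2NC(=O)/C(=C(/C)O)C2=O)=[O:6])cc1.[RuH:1]<-1<-2<-3<-4<-5<-6(<-[cH]7[cH]5[cH]4[cH]3[cH]1[cH]27)[O]CC[NH:3]6C>>COc1ccc([C@@H:5](C[C@H]2NC(=O)/C(=C(/C)O)C2=O)[OH:6])cc1.[Ru:1]<-1<-2<-3<-4<-56(<-[cH]7[cH]1[cH]5[cH]2[cH]3[cH]47)[N:3](CC[O]6)C`. The source of both geometries and energies is OrbMol v2, a neural network potential.

A: What sits on Ru1?

B: Arrows mark atoms through which ligands lend electrons to the metal, and arrows from neighbouring carbons stand together for one side-on hold. The ligands on Ru1 at the start include benzene and an amino alkoxide. Ru1 also holds H1, and N3 in the arm holds H3 and a methyl group. The arm forms a five-membered ring with Ru1.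

A: The other molecule holds a carbonyl group, C5 and O6, with a para-methoxyphenyl group on C5 and a methylene on its other side leading to a five-membered lactam ring.

B: What happens here is a transfer of two hydrogens, one from ruthenium and one from nitrogen, to a carbonyl group.

A: Which bonds change?

B: By the drawing, C5-H1 and O6-H3 form while Ru1-H1 and N3-H3 break. The two molecules lie together as one complex at the start and at the end.

A: What did the forecast say?

B: The forecaster was given the structures, the type of step, the method and a remark on the start, but no number. The forecaster judged the benzene ring a firm spectator and H1 quite hydridic, with H3 made more acidic by the coordination of N3 to the metal. It reasoned that the alkoxide arm enriched the metal and helped hydride delivery. It took the ketone for the weak point, expecting the para-methoxy group to lower the electrophilicity of C5 and to place the saddle point somewhat later than for a plain aryl ketone. It expected a concerted but asynchronous step, with hydride transfer running ahead of the proton passing from N3 to O6. It judged that a hydrogen bond between H3 and O6 in the starting form preorganised a six-membered arrangement and kept the climb moderate. Finally, it reasoned that the step ran mildly uphill, the loss of a stable hydride and a conjugated ketone being only partly repaid by amido donation and by hydrogen bonding of the alcohol.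

A: How high did the calculation put it?

B: OrbMol v2 approximates ωB97M-V/def2-TZVPD, and a small network trained at that level on like steps corrected its electronic energies. Electronic energies include no zero-point energy, while a hydrogen moves in this step. Gas-phase electronic energy is meant, measured from the first minimum. The path reaches a saddle point 13.9 kcal/mol above the start. One arrangement and conformer of the partners was followed, and a lower one may exist. On the barrier the forecaster named 11.0 kcal/mol, which is 2.9 kcal/mol too low. The profile also carries a return barrier of 12.4 kcal/mol. The end lies 1.5 kcal/mol above the start. For the end minus the start the forecast stood at 5.0 kcal/mol, 3.5 kcal/mol too high.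

A: What does the top of the barrier look like?

B: At the top of the barrier C5-H1 reads 1.37 Å. The guess for C5-H1 at the transition state, 1.55 Å, came out 0.18 Å too long. Ru1-H1 is 1.76 Å at the top of the barrier. For Ru1-H1 at the saddle the forecast came to 1.74 Å, 0.02 Å too short. N3-H3 measures 1.04 Å at the top of the barrier, and O6-H3 is 1.69 Å at the top of the barrier. O6-C5 reads 1.28 Å at the top of the barrier. Ru1-N3 is 2.14 Å at the top of the barrier. The angle Ru1-H1-C5 is 159° at the top of the barrier, and the angle N3-H3-O6 measures 164° at the top of the barrier.

A: What stays open?

B: Bond lengths at the start and the end are left out, as too few were checked. A stop on the way, at an ion pair in which only the hydride has moved, is not ruled out by this method, and it would mean a second saddle point.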